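`C[C:6]1(C)[C:9](=O)[O:7][C@@H:4]1c1ccccc1F>>C[C:6](C)=[CH:4]c1ccccc1F.O=[C:9]=[O:7]`

`C[C:6]1(C)[C:9](=O)[O:7][C@@H:4]1c1ccoc1>>C[C:6](C)=[CH:4]c1ccoc1.O=[C:9]=[O:7]`

As drawn, from left to right, either reaction is a loss of carbon dioxide from a beta-lactone ([2+2] cycloreversion to an alkene).

The same four-membered ring stands in both reactants: three carbons, one oxygen, and a carbonyl group on one of the carbons. Around this ring, C6 carries two methyl groups and is bonded to the carbonyl carbon C9, C9 is bonded to the ring oxygen O7, O7 to C4, and C4 back to C6. C4 also carries one hydrogen. Both reactions break the same two bonds, C6-C9 and C4-O7, and the ring opens into two molecules. C6-C4 rises to a double bond in the alkene product, where C6 keeps its two methyl groups and C4 its hydrogen and its ring substituent. O7-C9 rises to a double bond in the other product, carbon dioxide, whose remaining oxygen is the carbonyl oxygen on C9. The one group that is changed sits directly on C4, an atom that loses its bond to O7. In the 2-fluorophenyl member, this group is a benzene ring with fluorine on the ring carbon next to the point of attachment. In the 3-furyl member, it is a furan ring attached through a carbon that is one atom removed from the ring oxygen.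

All barriers here are electronic energies in the gas phase; gaps of 1.0 kcal/mol or less are left uncalled; the energies at both levels rest on the geometries optimised at B3LYP-D3(BJ)/def2-SVP; a barrier means, for both members, the height above the reactant at its lowest located minimum.

The 2-fluorophenyl member's barrier stands at 38.5 kcal/mol and the 3-furyl member's at 32.6 kcal/mol at B3LYP-D3(BJ)/def2-SVP: the 3-furyl member has the lower one, by 5.9 kcal/mol.

For the 2-fluorophenyl member the barrier at B3LYP-D3(BJ)/def2-TZVP is 35.2 kcal/mol, for the 3-furyl member it is 29.4 kcal/mol; the 3-furyl member's is the lower by 5.8 kcal/mol.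

Set against B3LYP-D3(BJ)/def2-SVP, B3LYP-D3(BJ)/def2-TZVP moves the 2-fluorophenyl member's barrier by -3.3 kcal/mol and the 3-furyl member's by -3.2 kcal/mol; with its sign, as the 3-furyl member's barrier less the 2-fluorophenyl member's, the gap reads -5.9 kcal/mol and then -5.8 kcal/mol: a move of 0.1 kcal/mol.

Among 196 counted pairs that 106 reactions of the class form, the median size of a barrier's move is 3.4 kcal/mol, that of a gap's move 0.5 kcal/mol; 1.0 kcal/mol or less holds for eight of ten gaps; where the gap is called at B3LYP-D3(BJ)/def2-SVP, in 151 pairs, the order holds at B3LYP-D3(BJ)/def2-TZVP in 140, turns in none and is too close to call in 11; this pair is one of those counted.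

Where a further pair of the class comes in, the gap at B3LYP-D3(BJ)/def2-SVP carries over to B3LYP-D3(BJ)/def2-TZVP as it is, within 1.0 kcal/mol in eight cases of ten; against a gap's 0.5 kcal/mol, a barrier's own median move is 3.4 kcal/mol: twice as much or more; how true either level is lies outside these numbers.

With 0.1 kcal/mol, the move of this pair's gap lies within the 1.0 kcal/mol that eight of ten keep; and the order stands: the lower barrier is the 3-furyl member's at B3LYP-D3(BJ)/def2-SVP and at B3LYP-D3(BJ)/def2-TZVP.

How often such an estimate holds was counted on some computed cases of the class; for further cases it may hold less often.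

On the same geometries the more reliable ωB97M-V/def2-TZVP gives barriers of 45.5 kcal/mol for the 2-fluorophenyl member and 39.4 kcal/mol for the 3-furyl member.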